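Exam question: in the step `CS[C:4](=[S:6])[O:5][C@@:8]1(C(C)=O)CCCC[CH2:1]1>>CS[C:4]([SH:6])=[O:5].CC(=O)[C:8]1=[CH:1]CCCC1`, which bonds change, in what sequence, where does the transition state lie and how high is the barrier?

Answer. C8 is a ring carbon that carries the acetyl group and O5, and C1 is the neighbouring ring carbon that carries H1. O5 links C8 to C4, and C4 bears the methylthio group and the sulfur S6, drawn double-bonded to it. The carbocycle of the reactant has six members. As drawn, from left to right, this step is a Chugaev elimination. As drawn, H1-S6 forms, while H1-C1 and C8-O5 break. C1-C8 rises to a double bond, O5-C4 rises to a double bond and C4-S6 drops to a single bond. The reacting atoms C1, H1, S6, C4, O5 and C8 form a ring of six atoms at the transition state.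

The forecaster reasoned that a tertiary C8 with an acetyl group should weaken C8-O5. It reasoned that conjugation of the new double bond with the ketone should also help the barrier. It argued that transfer of H1 to a soft sulfur acceptor should work against these effects. The forecaster expected C8-O5 to change before H1-S6, since positive character at C8 should make H1 more acidic. The transition state was expected to be central. The forecaster expected one stage through a single transition state, since no intermediate ion pair should appear.

Barriers are counted from the minimum at the reactant end of the path; unless something else is named they are given in electronic energy, in the gas phase, at B3LYP-D3(BJ)/def2-SVP. Further, by bond order is meant the Wiberg bond order in the IAO basis, by charge the IAO charge. On H1 and O5, in the calculation, 1% into the stretch of the path in which the bonds change, the electronic energy at B3LYP-D3(BJ)/def2-SVP in the gas phase stands at 11.2 kcal/mol above the minimum at the reactant end of the path; H1-S6 is 2.31 Å long (bond order 0.04), H1-C1 is 1.10 Å long (0.90), C8-O5 is 1.56 Å long (0.77).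

Where does the transition state lie? The transition state comes at 53% of the stretch of the path in which the bonds change. For the same atoms, along the computed path, 53% into the stretch of the path in which the bonds change, the electronic energy at B3LYP-D3(BJ)/def2-SVP in the gas phase stands at 21.6 kcal/mol above the minimum at the reactant end of the path; H1-S6 is 1.94 Å long (bond order 0.22), H1-C1 is 1.19 Å long (0.67), C8-O5 is 2.15 Å long (0.25). The blind forecast that the transition state would be central holds: the three forming and breaking bonds have made 40% of their change in bond order at the transition state, on average: by that measure (under 40% early, over 60% late) it is central; where it lies on the way, in per cent of the stretch, is another measure.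

How high is the barrier? The calculation gives a barrier in electronic energy above the minimum at the reactant end of the path at ωB97M-V/def2-TZVP//B3LYP-D3(BJ)/def2-SVP in the gas phase that comes to 29.7 kcal/mol. Beside it stands a barrier in electronic energy above the minimum at the reactant end of the path at B3LYP-D3(BJ)/def2-SVP in the gas phase that comes to 21.6 kcal/mol. The blind forecast of 32.0 kcal/mol for the barrier in electronic energy above the minimum at the reactant end of the path at B3LYP-D3(BJ)/def2-SVP in the gas phase was 10.4 kcal/mol too high.

In what sequence do the bonds change? Along the path H1-C1 lags behind C8-O5, and along the path H1-C1 and H1-S6 change together. The blind forecast that C8-O5 would change before H1-S6 along the path holds: along the path C8-O5 changes before H1-S6. As to the form of the path, the forecast that the path would run in one stage holds: the path runs in one stage.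

At 53% of the stretch of the path in which the bonds change the path is not yet at its end: the energy there lies 31.3 kcal/mol above the minimum at the product end of the path. The calculation closes with a reaction energy in electronic energy between the minima at the two ends of the path at B3LYP-D3(BJ)/def2-SVP in the gas phase that comes to -9.7 kcal/mol.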